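`O=c1o[cH:9][c:8](-c2ccccc2)[cH:5][cH:3]1.[CH:2]#[CH:7]>>O=C1O[C@H:9]2[C:8](c3ccccc3)=[CH:5][C@@H:3]1[CH:2]=[CH:7]2`

`O=c1o[cH:9][c:8](-c2ccccc2)[cH:5][cH:3]1.CO[C:2]#[CH:7]>>CO[C:2]1=[CH:7][C@H:9]2OC(=O)[C@@H:3]1[CH:5]=[C:8]2c1ccccc1`

Read from left to right, both reactions drawn here are of one class: each is a Diels-Alder reaction of a 2-pyrone with an alkyne.

Common to the hydrogen member and the methoxy member is the pyrone partner, a six-membered ring of five carbons and one oxygen, with a carbonyl group next to the ring oxygen. C9 is bonded to the ring oxygen, C3 to the carbonyl carbon, and C5 links C3 to C8. A phenyl group is bonded to C8, next to C9. In each member two bonds form in the same step, C3-C2 and C9-C7, and as drawn none breaks. Within the pyrone ring, C3-C5 and C8-C9 each drop to a single bond, and C5-C8 rises to a double bond. The triple bond C2-C7 of the alkyne partner becomes a double bond.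

The alkyne partner is the one place where the two members differ. In the hydrogen member it is acetylene, with a hydrogen on each of C2 and C7. In the methoxy member it is methoxyacetylene: a methoxy group replaces the hydrogen on C2, its oxygen bonded directly to that carbon, and C7 keeps its hydrogen. The changed group therefore stands on an atom that gains a bond, the one to C3.

Each product is a bridged bicycle in which C3 and C9 are linked by three bridges: the carbonyl carbon with the ring oxygen, C5 with C8, and C2 with C7.

No structure is optimised anew for the other kind of energy: geometries and harmonic frequencies are those of B3LYP-D3(BJ)/def2-SVP; the barriers are told at B3LYP-D3(BJ)/def2-SVP, in the gas phase, all of them; for either member a barrier is the height above the separated molecules; no lower barrier is named where the two lie within 1.0 kcal/mol; to get the zero-point-corrected energy, the harmonic vibrations' zero-point energy is added to the electronic energy.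

In electronic energy, the hydrogen member has a barrier of 17.6 kcal/mol and the methoxy member one of 16.8 kcal/mol; with 0.8 kcal/mol between the two, the barriers are too close to call.

The hydrogen member's barrier stands at 18.7 kcal/mol and the methoxy member's at 17.4 kcal/mol in the zero-point-corrected energy, a gap of 1.3 kcal/mol with the methoxy member as the lower.

Between electronic energy and the zero-point-corrected energy the two barriers move by +1.1 kcal/mol (the hydrogen member) and +0.6 kcal/mol (the methoxy member); taken as the methoxy member's barrier less the hydrogen member's, the gap is -0.8 kcal/mol in electronic energy and -1.3 kcal/mol in the zero-point-corrected energy, a move of 0.5 kcal/mol.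

For the 533 pairs counted in this class, which 315 reactions make up, the same change of the kind of energy moves a barrier by 0.7 kcal/mol in the median and a pair's gap by 0.2 kcal/mol, sizes without sign; eight of ten gaps move by 0.3 kcal/mol or less; where the gap is called in electronic energy, in 344 pairs, the order holds in the zero-point-corrected energy in 336, turns in none and is too close to call in 8; the count holds this pair too.

Turning to a further pair of the class, the gap in electronic energy stands for the gap in the zero-point-corrected energy, give or take 0.3 kcal/mol in eight cases of ten; against a gap's 0.2 kcal/mol, a barrier's own median move is 0.7 kcal/mol: twice as much or more; none of these numbers says how accurate the harmonic treatment is.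

Worked on this pair: a move of 0.5 kcal/mol, beyond the 0.3 kcal/mol that eight of ten keep; and an order that cannot be called in electronic energy is called in the zero-point-corrected energy: the lower barrier is the methoxy member's.

How often such an estimate holds was counted on some computed cases of the class; for further cases it may hold less often.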